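Let us begin at the reactant end of the path, where every bond stands as drawn: `C1CC1[N+:7](=[CH2:5])[O-:9].c1cncc(C[C:2]#[CH:1])c1>>c1cncc(C[C:2]2=[CH:1][O:9][N:7](C3CC3)[CH2:5]2)c1`. Hold on to the labels, because you will need them all the way along. Take the left partner on its own, `[CH2:5]=[N+:7]([O-:9])C1CC1`. You see a methylene carbon, C5, joined by a double bond to N7. That nitrogen carries a formal positive charge, a cyclopropyl group with its three-membered ring, and O9, which carries the formal negative charge. Now take the right partner, `[CH:1]#[C:2]Cc1cccnc1`. Its terminal carbon, C1, is joined by a triple bond to C2, and C2 holds a methylene link to a six-membered pyridine ring.

The step drawn here, read from left to right, is a 1,3-dipolar cycloaddition of a nitrone to an alkyne.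

Compare the two sides of the drawing and count. Two bonds form: C5-C2 and O9-C1. The atoms C5, N7, O9, C1 and C2 close a five-membered ring in the product. C5-N7 drops to a single bond. C2-C1, a triple bond on the left, stands as a double bond on the right. The formal charges on N7 and O9 are gone from the drawn product, where O9 bridges N7 and C1. The cyclopropyl group and the pyridine ring appear on both sides unchanged.

You now follow the path, and you need two conventions for that. For the energies, here the level is B3LYP-D3(BJ)/def2-SVP in the gas phase, energies are told in electronic energy and a barrier is measured from the complex of the two partners, save where something else is named. For the bonds, the bond orders are of Wiberg's kind, in the IAO basis.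

Where does the transition state lie? The transition state comes at 41% of the stretch of the path in which the bonds change. And what do the bonds themselves say about that point? At the transition state the two forming bonds stand, on average, at 34% of their change in bond order; under 40% counts as early and over 60% as late, so it is early; the per cent of the stretch measures something else, the place on the way.

How high is the climb to it? The calculation finds a barrier of 18.0 kcal/mol above the complex of the two partners, in electronic energy at B3LYP-D3(BJ)/def2-SVP in the gas phase. Beside it stands a barrier of 21.1 kcal/mol above the complex of the two partners, in electronic energy at ωB97M-V/def2-TZVP//B3LYP-D3(BJ)/def2-SVP in the gas phase.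

Along the path the bonds change in one stage. Now move on past the transition state. Keep your eye on C5 and C2, and on O9 and C1: 50% into the stretch of the path in which the bonds change, the electronic energy at B3LYP-D3(BJ)/def2-SVP in the gas phase stands at 16.8 kcal/mol above the complex of the two partners; C5-C2 is 2.02 Å long (bond order 0.51), O9-C1 is 2.03 Å long (0.44).

How long are C5-C2 and O9-C1 at the next stop? 99% into that stretch the energy stands at -29.0 kcal/mol; C5-C2 is 1.54 Å long (bond order 0.97), O9-C1 is 1.46 Å long (0.98).

The path goes on beyond the point at 99% of that stretch: the energy there is still 9.1 kcal/mol above the minimum at the product end of the path. The step comes out with a -38.1 kcal/mol reaction energy between the minima at the two ends of the path, in electronic energy at B3LYP-D3(BJ)/def2-SVP in the gas phase.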